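The structures of `COCc1cn[c:7]([O:4]/[CH:3]=[N:6]/C)nc1>>COCc1cn[c:7]([N:6](C)[CH:3]=[O:4])nc1` show C7, a ring carbon, bonded to O4. Both ring nitrogens are bonded to C7 as well. O4 is joined to C3, and C3 is double-bonded to N6, which carries a methyl group. In the product N6 sits on the ring, and O4 is the oxygen of a formyl group on N6. The C7-N6 bond forms and the C7-O4 bond breaks; O4-C3 rises to a double bond and C3-N6 drops to a single bond. The second reactant, `CCOc1cn[c:7]([O:4]/[CH:3]=[N:6]/C)nc1`, is the same molecule with one group exchanged: where `C/[N:6]=[CH:3]/[O:4][c:7]1ncc(COC)cn1` has a methoxymethyl group, it has an ethoxy group. That group stands on the ring carbon across from C7, on no reacting atom and next to none. The methoxymethyl group is attached through carbon, the ethoxy group through oxygen.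

The forecaster pictured N6 attacking C7 while the ring took up negative charge. It reasoned that the barrier would depend on how well the ring tolerated that charge. It argued that the ethoxy oxygen would push electron density onto the ring positions that had to carry the charge, but it mistook the positions: by resonance the push goes to C7 and the ring CH carbons, while the charge falls on the ring nitrogens and the carbon bearing the ethoxy group. It thought that this push would make C7 less electrophilic and raise the barrier. The forecaster judged that the methoxymethyl group would be close to neutral across its saturated carbon. The forecaster expected the methoxymethyl member to have the lower barrier. It reasoned that the two ring nitrogens would carry the main share of the charge stabilisation and would keep the gap in check.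

Unless something else is named, an energy here is an electronic energy at ωB97M-V/def2-TZVP on geometries from B3LYP-D3(BJ)/def2-SVP in the gas phase and a barrier is counted from the reactant at its lowest located minimum. The blind forecast that the methoxymethyl member would have the lower barrier holds: the barrier in electronic energy above the reactant at its lowest located minimum at ωB97M-V/def2-TZVP//B3LYP-D3(BJ)/def2-SVP in the gas phase for the methoxymethyl member, 35.3 kcal/mol, is lower than that for the ethoxy member, 39.2 kcal/mol. On the width of the gap, the blind forecast of 2.0 kcal/mol for the gap by which the methoxymethyl member would lie below the other, both barriers taken in electronic energy above the reactant at its lowest located minimum at ωB97M-V/def2-TZVP//B3LYP-D3(BJ)/def2-SVP in the gas phase, came out 1.9 kcal/mol too small, which counts as a hit. The barrier in electronic energy above the reactant at its lowest located minimum at ωB97M-V/def2-TZVP//B3LYP-D3(BJ)/def2-SVP in the gas phase of the ethoxy member lies 3.9 kcal/mol above that of the methoxymethyl member.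

At the transition states the questions concern C7-N6, then C7-O4, and the charges on C7, O4 and N6. The charges are IAO charges and the bond orders are of Wiberg's kind, in the IAO basis, at B3LYP-D3(BJ)/def2-SVP. On all of these, the two members are about the same in the share of its change in bond order that C7-N6 has made, the share of its change in bond order that C7-O4 has made, the charge on C7, the charge on O4 and the charge on N6, all at the transition state. Along the path, the transition state is central in both members. At the end of the step, the reaction energy in electronic energy between the reactant and the product, each at its lowest located minimum at ωB97M-V/def2-TZVP//B3LYP-D3(BJ)/def2-SVP in the gas phase for the methoxymethyl member, -23.9 kcal/mol, and that for the ethoxy member, -23.1 kcal/mol, are about the same. Finally, the barriers are set side by side once more: the barrier in electronic energy above the reactant at its lowest located minimum at B3LYP-D3(BJ)/def2-SVP in the gas phase for the methoxymethyl member, 34.2 kcal/mol, is lower than that for the ethoxy member, 37.6 kcal/mol.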